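`O=C(C(F)(F)F)[C@H:5]1[CH:2]=[CH:7][CH2:6][C:3](=O)[O:8]1`

Two bonds have to break in this step: C6-C3 breaks, and C5-O8 breaks. Nothing new forms between atoms that were apart. What is left of the six-membered lactone ring of `O=[C:3]1[CH2:6][CH:7]=[CH:2][C@H:5](C(=O)C(F)(F)F)[O:8]1` is redistributed within the carbon chain and within the departing fragment. C6-C7 rises to a double bond, C2-C5 rises to a double bond, O8-C3 rises to a double bond, and C7-C2 drops to a single bond. The labelled equation shows the whole of it: `O=C(C(F)(F)F)[C@H:5]1[CH:2]=[CH:7][CH2:6][C:3](=O)[O:8]1>>O=[C:3]=[O:8].O=C(C(F)(F)F)/[CH:5]=[CH:2]/[CH:7]=[CH2:6]`. On the product side stand carbon dioxide, `O=C=O`, and the dienone `[CH2:6]=[CH:7]/[CH:2]=[CH:5]/C(=O)C(F)(F)F`, which keeps the trifluoroacetyl group on C5. In the transition state, the carbonyl of the trifluoroacetyl group is s-cis to the forming C2-C5 double bond.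

What has to be known before any height can be quoted for this saddle point? A convention must be fixed, and it is this: barriers are counted from the reactant at its lowest located minimum; unless something else is named they are given in electronic energy, in the gas phase, at B3LYP-D3(BJ)/def2-SVP. That level is also the one at which the saddle point and the minima on both sides were optimised; each of the other levels is a single point on those geometries.

A sceptic then asks how much of a quoted barrier belongs to the molecule and how much to the level named beside it. What does each change of level do to the barrier? Take first the same functional name with another basis set and no dispersion term: going from B3LYP-D3(BJ)/def2-SVP to B3LYP/6-31G(d)//B3LYP-D3(BJ)/def2-SVP, in electronic energy in the gas phase, lowers the barrier, counted from the reactant at its lowest located minimum, by 1.6 kcal/mol. Next, keeping the basis set of the geometries: going from B3LYP-D3(BJ)/def2-SVP to PBE0-D3(BJ)/def2-SVP//B3LYP-D3(BJ)/def2-SVP, in electronic energy in the gas phase, raises the barrier, counted from the reactant at its lowest located minimum, by 5.3 kcal/mol. Then come the two levels with the triple-zeta basis set. For one of them, going from B3LYP-D3(BJ)/def2-SVP to ωB97X-D/def2-TZVP//B3LYP-D3(BJ)/def2-SVP, in electronic energy in the gas phase, raises the barrier, counted from the reactant at its lowest located minimum, by 5.5 kcal/mol. For the other, going from B3LYP-D3(BJ)/def2-SVP to ωB97M-V/def2-TZVP//B3LYP-D3(BJ)/def2-SVP, in electronic energy in the gas phase, raises the barrier, counted from the reactant at its lowest located minimum, by 7.0 kcal/mol.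

Shifts alone leave the heights unsaid. How high does the saddle point stand at each of these levels? Starting with the geometry's own level, the computed result is a barrier in electronic energy above the reactant at its lowest located minimum at B3LYP-D3(BJ)/def2-SVP in the gas phase that comes to 40.0 kcal/mol. The single point next in the order gives a barrier in electronic energy above the reactant at its lowest located minimum at B3LYP/6-31G(d)//B3LYP-D3(BJ)/def2-SVP in the gas phase that comes to 38.4 kcal/mol. After it comes a barrier in electronic energy above the reactant at its lowest located minimum at PBE0-D3(BJ)/def2-SVP//B3LYP-D3(BJ)/def2-SVP in the gas phase that comes to 45.3 kcal/mol. The fourth entry in the series is a barrier in electronic energy above the reactant at its lowest located minimum at ωB97X-D/def2-TZVP//B3LYP-D3(BJ)/def2-SVP in the gas phase that comes to 45.5 kcal/mol. The series closes with a barrier in electronic energy above the reactant at its lowest located minimum at ωB97M-V/def2-TZVP//B3LYP-D3(BJ)/def2-SVP in the gas phase that comes to 47.1 kcal/mol.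

And where do the separated products lie against the lactone? The optimisation level itself yields a reaction energy in electronic energy between the separate, relaxed molecules of the two sides at B3LYP-D3(BJ)/def2-SVP in the gas phase that comes to -5.4 kcal/mol. In the same order of levels there follows a reaction energy in electronic energy between the separate, relaxed molecules of the two sides at B3LYP/6-31G(d)//B3LYP-D3(BJ)/def2-SVP in the gas phase that comes to -10.9 kcal/mol. Then the calculation has a reaction energy in electronic energy between the separate, relaxed molecules of the two sides at PBE0-D3(BJ)/def2-SVP//B3LYP-D3(BJ)/def2-SVP in the gas phase that comes to 1.6 kcal/mol. Of the two remaining single points, one returns a reaction energy in electronic energy between the separate, relaxed molecules of the two sides at ωB97X-D/def2-TZVP//B3LYP-D3(BJ)/def2-SVP in the gas phase that comes to -7.9 kcal/mol. The other comes out as a reaction energy in electronic energy between the separate, relaxed molecules of the two sides at ωB97M-V/def2-TZVP//B3LYP-D3(BJ)/def2-SVP in the gas phase that comes to -4.5 kcal/mol.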